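In `C/[C:3](C[C@H:9](C)[CH:6]=O)=[N:7]\O>>C[C@@:3]1([N:7](O)[CH:6]=O)C[C@@H:9]1C`, the oxime carbon C3 bears a methyl group and a methylene group, and its double bond runs to N7, which carries a hydroxyl group. The methylene group links C3 to C9, which bears a methyl group and a hydrogen and holds C6, the aldehyde carbon with its hydrogen and its oxygen. A carbon-carbon bond forms, a carbon-nitrogen bond forms, a carbon-carbon bond breaks and a carbon-nitrogen double bond becomes a single bond: this step and the other members of its class, steps that start from one molecule, taken from a public data set and computed anew, share this pattern of bonds. Membership goes by the changing bonds and by which of them share an atom, not by what else the molecule bears; the largest member has 10 non-hydrogen atoms.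

The reactant is one open chain with the oxime toward one end and the aldehyde at the other, and C3 and C9 stand one carbon apart. C9-C3 forms across that gap and closes a three-membered ring of carbon atoms. C9-C6 breaks, which takes the aldehyde carbon off the chain, and C6-N7 forms, which puts it on the oxime nitrogen. C3-N7 drops to a single bond. At the saddle point C3, C9, C6 and N7 form a ring of four atoms. The product is a cyclopropane: C3 now bears the methyl group and N7, and N7 bears the hydroxyl group and a formyl group made of C6, its hydrogen and its oxygen.

B3LYP-D3(BJ)/def2-SVP, gas phase, for energies, geometries and harmonic frequencies alike; in this class one molecule passes through the saddle point, and both barriers count from the minimum at the reactant end of the path. Vibrations keep half a quantum each even at absolute zero: the zero-point energy; its change on the way to the saddle point goes into the barrier. This step has an electronic barrier of 74.1 kcal/mol; with zero-point energy it stands at 72.8 kcal/mol: a correction of -1.3 kcal/mol. Over 99 counted steps of the class: a median correction of -2.4 kcal/mol, -3.3 kcal/mol to -1.5 kcal/mol for four in five; this step's correction lies over that range. To estimate a further step of this class, take 2.4 kcal/mol off its electronic barrier and expect to be within 0.9 kcal/mol, as for at least four in five counted steps. The rule's answer for this step is 71.7 kcal/mol, the calculated barrier 72.8 kcal/mol; they part by 1.1 kcal/mol: outside the margin.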